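`CC(C)(C)C[C:4](=[O:9])[CH2:2][SiH3:3]`

Which of the bonds Si3-C2 and Si3-O9 is made and which is broken in `CC(C)(C)C[C:4](=[O:9])[CH2:2][SiH3:3]>>CC(C)(C)C[C:4]([O:9][SiH3:3])=[CH2:2]`, and what sits at the reacting atoms on each side? As drawn, from left to right, this step is a 1,3-shift of a silyl group from carbon to oxygen. Si3-O9 is the new bond on the product side, and Si3-C2 is gone from it. The reactant is a ketone: C4 is the carbonyl carbon, doubly bonded to O9 and singly bonded to C2. Its other substituent is a methylene group that carries a tert-butyl group. C2 is a methylene carbon between C4 and the silyl group, and Si3 carries three hydrogens. The product is a silyl enol ether. There O9 stands between C4 and Si3, singly bonded to each. C4-O9 drops to a single bond, and C2-C4 rises to a double bond. On the product side C2 is a terminal methylene carbon. The two levels differ in how the energy is computed, not in the structures: the geometries are those of B3LYP-D3(BJ)/def2-SVP; by reaction energy is meant the difference between the reactant and the product, each at its lowest located minimum; electronic energies in the gas phase are used throughout. The reaction energy of this step is -5.2 kcal/mol at B3LYP-D3(BJ)/def2-SVP, -7.9 kcal/mol at B3LYP-D3(BJ)/def2-TZVP: the reaction energy shifts by -2.7 kcal/mol. In this class, with 203 steps counted, the shift has its median at -2.5 kcal/mol; -3.3 kcal/mol to -1.8 kcal/mol holds eight of ten; among those counted, this step lies inside that span. Given a further step of the class, the class's rule gives that step's reaction energy at B3LYP-D3(BJ)/def2-TZVP as the one at B3LYP-D3(BJ)/def2-SVP less 2.5 kcal/mol; 0.8 kcal/mol is the margin, as far as that span reaches from the median; the margin is on the shift between the two levels alone, not on how accurate either level is. This step by the rule: -5.2 kcal/mol less 2.5 kcal/mol comes to -7.7 kcal/mol, where B3LYP-D3(BJ)/def2-TZVP gives -7.9 kcal/mol; the two values lie 0.2 kcal/mol apart, inside the margin.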